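What can be read off the structures as drawn, before any calculation has to be trusted? In `CC[C:4]#[N+:8][N-:6]C` the carbon end C4 carries an ethyl group. N8 stands in the middle with a formal positive charge, and the nitrogen end N6 carries a methyl group and a formal negative charge. In `CO[C:2]#[CH:1]` the methoxy group sits on C2 and a single hydrogen sits on C1. Each molecule has two different ends, so two orientations are possible, and the first thing to settle is what each of them makes.

On the substituted carbon at nitrogen path, C4-C1 and N6-C2 form: `CC[C:4]#[N+:8][N-:6]C.CO[C:2]#[CH:1]>>CC[c:4]1[n:8][n:6](C)[c:2](OC)[cH:1]1`. In the product, `CC[c:4]1[cH:1][c:2](OC)[n:6](C)[n:8]1`, C2 with its methoxy group is bonded to N6, and C1 lies between C2 and C4. On the substituted carbon at carbon path, C4-C2 and N6-C1 form: `CC[C:4]#[N+:8][N-:6]C.CO[C:2]#[CH:1]>>CC[c:4]1[n:8][n:6](C)[cH:1][c:2]1OC`. In that product, `CC[c:4]1[n:8][n:6](C)[cH:1][c:2]1OC`, C2 is bonded to C4 and C1 is bonded to N6. Two new bonds form on each path, and both products, as drawn, are rings of five atoms with N6 and N8 side by side. C1-C2 and C4-N8, both drawn triple, end up as ring bonds, and no bond breaks.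

What should pick between the two orientations? The forecaster reasoned that the methoxy group would donate into the triple bond. It reasoned that C1 would then be the nucleophilic end of the alkyne, while C2 would be comparatively electron poor. The forecaster thought that C4 would act as the electrophilic end of the dipole and N6 as the nucleophilic end. It argued that the alkyne would donate into the dipole, so that the contact between C1 and C4 would dominate. C2 would then have to meet N6, and the forecaster judged that this would be a sensible pairing too. The forecaster reasoned that the other orientation would be mismatched, with C1 facing N6 and C2 facing C4. The forecaster expected that the substituted carbon at nitrogen path would have the lower barrier by a moderate but clear margin.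

What follows is electronic energy at ωB97M-V/def2-TZVP on geometries from B3LYP-D3(BJ)/def2-SVP in the gas phase wherever nothing else is named, with each barrier counted from the separated molecules. On the barriers of the two paths, the blind forecast that the substituted carbon at nitrogen path would have the lower barrier does not hold: the barrier in electronic energy above the separated molecules at ωB97M-V/def2-TZVP//B3LYP-D3(BJ)/def2-SVP in the gas phase on the substituted carbon at carbon path, 6.8 kcal/mol, and that on the substituted carbon at nitrogen path, 7.4 kcal/mol, are about the same.

What do the saddle points behind those figures look like? Any talk of progress along a bond needs a definition: bond orders are Wiberg bond orders in the IAO basis, at B3LYP-D3(BJ)/def2-SVP. Take the substituted carbon at nitrogen path, where C4 meets C1 and N6 meets C2. Its saddle point shows 2.37 Å for C4-C1 and 2.48 Å for N6-C2 at the transition state of the substituted carbon at nitrogen path. Do two different distances mean that one bond is in the lead? At the transition state of the substituted carbon at nitrogen path, C4-C1 and N6-C2 are about equally far along.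

The same question goes to the substituted carbon at carbon path, where C4 meets C2 and N6 meets C1. There the optimised structure has 2.29 Å for C4-C2 and 2.58 Å for N6-C1 at the transition state of the substituted carbon at carbon path, and C4-C2 and N6-C1 are about equally far along at the transition state of the substituted carbon at carbon path.

Where do the two saddle points stand on the way from the separated molecules to the ring? The transition state is early in both paths. Can the two be told apart by how the forming bonds have progressed? The two paths are about the same in the mean share of their change in bond order that the two forming bonds have made and the synchronicity, all at the transition state.

That brings back the question of the fork: how far apart are the two barriers? The barrier in electronic energy above the separated molecules at ωB97M-V/def2-TZVP//B3LYP-D3(BJ)/def2-SVP in the gas phase of the substituted carbon at nitrogen path and that of the substituted carbon at carbon path lie 0.6 kcal/mol apart, which counts as about the same. Can a path be named on that gap? The substituted carbon at carbon path and the substituted carbon at nitrogen path lie too close to name a winner.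

What of the two closed rings? The reaction energy in electronic energy between the separate, relaxed molecules of the two sides at ωB97M-V/def2-TZVP//B3LYP-D3(BJ)/def2-SVP in the gas phase on the substituted carbon at carbon path, -117.0 kcal/mol, is higher than that on the substituted carbon at nitrogen path, -121.6 kcal/mol.

One check remains for a sceptic: what does the level behind the geometries give for the two barriers? The barrier in electronic energy above the separated molecules at B3LYP-D3(BJ)/def2-SVP in the gas phase on the substituted carbon at carbon path, 3.7 kcal/mol, and that on the substituted carbon at nitrogen path, 3.6 kcal/mol, are about the same.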